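You asked me this: in the step `[C@@]([NH2+:6]CCC)([C@H]1[C@@H]2CCCN[C@H]2CCC1)([O-:4])OCC(F)(F)F.c1[c:1]([nH:7]ccc1)=[O:10]>>C1CCN[C@@H]2[C@@H]1[C@H]([C@]([OH:4])(OCC(F)(F)F)[NH:6]CCC)CCC2.c1ccc[n:7][c:1]1[OH:10]`, how high is the barrier, and where does H6 stand between N6 and O10 at the transition state?

The forecaster reasoned that the charge-separated substrate should be very high in energy in the gas phase. It thought that the trifluoroethoxy group should soothe the oxygen anion only in part.

Now look at what is drawn. In the substrate, N6 bears the positive charge and O4 the negative one. Both stand on the same carbon, which also carries the trifluoroethoxy group and a system of two fused six-membered rings, one of them holding a nitrogen. H6 is one of the two hydrogens on N6, and a propyl chain completes that nitrogen. In the pyridone, H7 sits on N7, and O10 sits on C1, the neighbour of N7. O4-H7 and H6-O10 form; N6-H6 and N7-H7 break. As drawn, the step is a proton relay via 2-pyridone that turns a zwitterionic tetrahedral adduct into the neutral form.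

The forecaster argued that neutralising both charges should be strongly downhill, so the barrier should be small. It concluded that the two transfers should be concerted but quite asynchronous. It reasoned that the alkoxide should be by far the strongest base present, so H7 should move to O4 first at almost no cost. That should leave a pyridonate-like ring with added charge on O10. The forecaster judged that the passage of H6 from N6 to O10 should define the saddle point. It expected H6 to be caught past a simple stretched ammonium bond. It expected H6 to remain closer to N6 than to O10 because an exothermic transfer should have an early saddle. The forecaster assumed that zero-point loss in the stretching modes should pull the barrier down further. It assumed that the free-energy correction should change little.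

Now to the calculation. Gas-phase free energy (low modes after Grimme, at 298 K and 1 atm) is meant, measured from the minimum at the start of the path; in that minimum the molecules form one complex. The neural network potential OrbMol v2 yielded both energies and geometries.

Take the overall change: the step carries a -2.0 kcal/mol reaction energy between the path's two minima, where the products lie together as one complex. At this level, and between these minima, the step is less downhill than the forecaster expected. The climb you asked about comes out as a barrier of 1.5 kcal/mol. The blind guess of 3.0 kcal/mol for the barrier was 1.5 kcal/mol too high. A single arrangement and conformer of the partners was followed, and a lower one is not ruled out.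

Next comes the hydrogen H7. The reactant has N7-H7 of length 1.05 Å in the path's first minimum. The product has O4-H7 measuring 0.99 Å at the end of the path. The transition state shows N7-H7 at 1.35 Å at the saddle point and O4-H7 measuring 1.15 Å in the transition structure.

A word on how far the bonds have changed. GFN2-xTB gave the Wiberg bond orders. The two bonds to H7 show an N7-H7 bond order of 0.36 at the saddle and an O4-H7 bond order of 0.50. The two bonds to H6 show an N6-H6 bond order of 0.69 and an H6-O10 bond order of 0.19. On the pyridone ring, the same saddle point has an O10-C1 bond order of 1.39.

That brings us to the lengths around H6, the second half of your question. The reactant has N6-H6 at 1.04 Å at the reactant end of the path. The saddle point has an N6-H6 length of 1.10 Å at the saddle point. The forecast of 1.20 Å for N6-H6 proved 0.10 Å too long. On the oxygen side, the product has H6-O10 of length 1.00 Å in the path's last minimum. The saddle point has an H6-O10 separation of 1.49 Å at the transition state. The forecast of 1.35 Å for H6-O10 came out 0.14 Å too short. The potential was trained to match ωB97M-V with def2-TZVPD. A fit to DFT on related steps lowered the energy of the saddle point by three tenths of a kcal/mol.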